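`C/[N:7]=[CH:3]/[CH:1]=[C:8](/c1ccc([N+](=O)[O-])cc1)[CH3:6]`

The methyl carbon C6 sits on C8, which also carries a phenyl ring with a nitro group para to it, and at the other end of the chain N7 carries a methyl group of its own: `C/[N:7]=[CH:3]/[CH:1]=[C:8](/c1ccc([N+](=O)[O-])cc1)[CH3:6]>>C[NH:7]/[CH:3]=[CH:1]\[C:8](c1ccc([N+](=O)[O-])cc1)=[CH2:6]`.

As drawn, from left to right, this step is a [1,5] sigmatropic shift of hydrogen from a methyl group, cis to the imine carbon and facing the lone pair of nitrogen, to the nitrogen of a 1-azadiene, giving a dienamine.

The left-hand molecule is a neutral imine with two double bonds, C3-N7 and C8-C1, joined by the single bond C1-C3. Nitrogen N7 carries no hydrogen there, and H6 is one of the three hydrogens on C6. The right-hand molecule is its isomer, the dienamine, with one molecule on each side of the arrow. New on the product side is the H6-N7 bond, which makes N7 an amine nitrogen bearing one hydrogen. Gone is the H6-C6 bond, which leaves C6 as a methylene end with two hydrogens. C3-N7 drops to a single bond, and C8-C1 drops to a single bond. C6-C8 rises to a double bond, and C1-C3 rises to a double bond. The C1-C3 double bond of the product is drawn cis, with N7 and C8 on the same side of it. The nitrophenyl ring is attached on the product side to a carbon of the C6-C8 double bond, where on the reactant side it is attached to a carbon of the C8-C1 double bond.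

In this class one molecule becomes another; each reaction energy is the difference between the reactant and the product, each at its lowest located minimum: what the product side has, less what the reactant side has; a single level serves throughout, B3LYP-D3(BJ)/def2-SVP in the gas phase, for geometries and harmonic frequencies too; free energies are for ideal gases at 298.15 K, each species at 1 atm; the entropy term of a correction is minus that temperature times the change of entropy, so a loss of entropy gives it a plus sign.

The correction of this step is +0.6 kcal/mol: its reaction energy is 1.9 kcal/mol in electronic energy and 2.5 kcal/mol in free energy.

The entropy term alone comes to +0.1 kcal/mol: as many molecules leave as entered, and what changes is mostly vibration; the remaining +0.5 kcal/mol of the correction comes from zero-point energy and thermal enthalpy.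

Leaving the class aside and counting all 17,607 computed steps in which one molecule becomes another, none larger than 26 non-hydrogen atoms, the correction has a median of +0.1 kcal/mol, and four in five lie between -1.6 kcal/mol and +3.1 kcal/mol; for any such step of a class not counted here the rule by the count of molecules lets the electronic reaction energy stand as the estimate; margin 3.0 kcal/mol.

Among 193 counted steps of this class the median correction is +1.1 kcal/mol; +0.3 kcal/mol to +1.9 kcal/mol holds four in five; the step told here stands inside that range.

For a further step of the class: add 1.1 kcal/mol to its electronic reaction energy to obtain the one in free energy; margin 0.8 kcal/mol (how far that range reaches from its median: at least four in five of the counted steps stay within that margin); the margins told here describe the correction's spread, not the reaction energy's accuracy; the class's margin, 0.8 kcal/mol, is more than half of its median correction's 1.1 kcal/mol: the class's rule tells the sign of the correction rather than its size.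

Here the rule by the count of molecules leaves 1.9 kcal/mol as it stands, and the calculation gives 2.5 kcal/mol: a gap of 0.6 kcal/mol, inside that rule's margin of 3.0 kcal/mol.

The class's rule yields 1.9 kcal/mol plus 1.1 kcal/mol, that is 3.0 kcal/mol, and leaves 0.5 kcal/mol to the computed 2.5 kcal/mol: inside the class's margin of 0.8 kcal/mol; here the class's rule comes nearer.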